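Question: in the step `C1CCC([C@@H:5]2[CH:7]=[CH:6][CH2:2][N:8]=[N:3]2)C1>>C1CCC(/[CH:5]=[CH:7]\[CH:6]=[CH2:2])C1.[N:3]#[N:8]`, which bonds are lost, which are new, and what margin belongs on a further step of the same class?

C5 carries the cyclopentyl group and one hydrogen and is a stereocentre, while C2 is a methylene carbon. C5 is bonded to N3 and C2 to N8, and the ring neighbours on the carbon side are C7 for C5 and C6 for C2. The step drawn here, read from left to right, is a retro-Diels-Alder loss of dinitrogen from a 3,6-dihydropyridazine to a diene.

The left side is one molecule, a six-membered ring of four carbons and two nitrogens, with one carbon-carbon double bond and one nitrogen-nitrogen double bond. The right side holds two molecules: dinitrogen and an open-chain diene with the cyclopentyl group at one end and a methylene group at the other.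

C5-N3 breaks and C2-N8 breaks, and neither carbon keeps a bond to nitrogen. N8-N3 rises to a triple bond. C5-C7 rises to a double bond, C6-C2 rises to a double bond, and C7-C6 drops to a single bond. The C5-C7 double bond is drawn Z, with the cyclopentyl group on C5 and C6 on C7 on the same side. C5 is no stereocentre in the diene.

The geometries come from B3LYP-D3(BJ)/def2-SVP and stay the same at both levels; the energies are electronic, in the gas phase; by reaction energy is meant the difference between the separate, relaxed molecules of the two sides. For this step the calculation gives a reaction energy of -32.3 kcal/mol at B3LYP-D3(BJ)/def2-SVP and of -38.9 kcal/mol at B3LYP-D3(BJ)/def2-TZVP: a shift of -6.6 kcal/mol. In this class, with 345 steps counted, the same change of level shifts the reaction energy by -6.1 kcal/mol in the median, by -6.6 kcal/mol to -5.5 kcal/mol in eight of ten; this step is among those counted and lies at the lower end of that span. With a further step of this class in hand, take 6.1 kcal/mol off its reaction energy at B3LYP-D3(BJ)/def2-SVP to estimate the one at B3LYP-D3(BJ)/def2-TZVP; the margin is 0.6 kcal/mol (how far the span above reaches from its median); what the margin covers is the shift's spread among the counted steps, not the error of either level. On this step: -32.3 kcal/mol less 6.1 kcal/mol gives -38.4 kcal/mol; at B3LYP-D3(BJ)/def2-TZVP the calculation gives -38.9 kcal/mol, a gap of 0.5 kcal/mol, inside the margin.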